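On seeing `C[NH:7][CH:4]=O` and `[H]/[N:9]=[CH:1]\O` side by side, the forecaster thought of a four-centre exchange across the carbon-nitrogen double bond of the second molecule. The structures as drawn fix what must happen. C4 is the formyl carbon and N7 the nitrogen that carries the methyl group; C1 is the carbon that carries the hydroxyl group and N9 is its doubly bonded nitrogen. In the product `C[NH:7][NH:9][C@H:1](O)[CH:4]=O` the N7-C4 bond is lost, while C4-C1 and N7-N9 are new bonds. The four reacting atoms form a ring of four atoms at the transition state.

The forecaster reasoned that an exchange of this kind would lack favourable orbital overlap, and it expected the barrier to lie above the range of ordinary polar additions. It reasoned that the amide bond to be given up should be costly to lose, since the nitrogen lone pair was thought to be delocalised into the carbonyl group. The forecaster judged that the bond between two nitrogen atoms bearing lone pairs would be weak, and that the new carbon-carbon bond would bring no special stabilisation. The forecaster concluded that the product should lie above the separated reactants in energy, so that the transition state should be late. For such a transition state it expected a forming carbon-carbon bond already fairly short, and it expected a breaking amide bond stretched beyond its normal length.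

The geometry of the saddle point comes before any energy. The optimised structure is a true transition state with a single imaginary frequency of 706i cm-1. For the carbon-carbon contact the calculation finds C4-C1 at 1.77 Å at the transition state, against C4-C1 at 1.53 Å at the product end of the path. The blind forecast of 1.95 Å for C4-C1 at the transition state was 0.18 Å too long. The amide bond starts with N7-C4 at 1.35 Å at the reactant end of the path, and the saddle point has N7-C4 at 1.57 Å at the transition state. On this second distance, the forecast of 1.85 Å for N7-C4 was 0.28 Å too long. The remaining contact of the ring is the one between the two nitrogen atoms, computed as N7-N9 at 1.99 Å and N7-N9 at 1.41 Å at the product end of the path.

Lengths alone do not say how much bonding has been exchanged, and a further measure is needed; the charges are IAO charges and the bond orders are of Wiberg's kind, in the IAO basis, at B3LYP-D3(BJ)/def2-SVP. By that measure, C4-C1 stands at 63% of its change in bond order at the transition state, and N7-N9 stands at 46% of its change in bond order. For the amide bond, N7-C4 stands at 38% of its change in bond order. The fourth side of the ring shows a bond order of 1.25 for C1-N9. The motion along the reaction coordinate can be divided among the bonds as well: C4-C1 makes up 50% of the stretching of the three forming and breaking bonds in the imaginary mode, N7-N9 makes up 42% of the stretching of the three forming and breaking bonds in the imaginary mode, and N7-C4 makes up 8% of the stretching of the three forming and breaking bonds in the imaginary mode. Along the path the bonds change in one stage. Averaged over the ring, the three forming and breaking bonds have made 49% of their change in bond order on average at the transition state. As to where the transition state lies, the blind forecast that the transition state would be late does not hold: the saddle point is central.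

The energies remain, and their convention has to be fixed once: what follows is electronic energy at ωB97M-V/def2-TZVP on geometries from B3LYP-D3(BJ)/def2-SVP in the gas phase wherever nothing else is named, with each barrier counted from the separated molecules. For the analysis of the barrier the two molecules need names: partner A is `C[NH:7][CH:4]=O`, which bears C4 and N7, and partner B is `[H]/[N:9]=[CH:1]\O`, which bears C1 and N9. At the level of the geometries the barrier can be split into the cost of bending each molecule into its saddle-point shape and the energy of bringing the bent molecules into contact: the 36.9 kcal/mol of electronic energy to distort partner A, the 25.5 kcal/mol of electronic energy to distort partner B and the electronic interaction energy of 14.3 kcal/mol between them add up to the barrier of 76.7 kcal/mol in electronic energy above the separated molecules at B3LYP-D3(BJ)/def2-SVP in the gas phase. Of the two distortion terms, the electronic distortion energy of partner B at B3LYP-D3(BJ)/def2-SVP in the gas phase, 25.5 kcal/mol, is smaller than that of partner A, 36.9 kcal/mol. The single-point calculation on the same geometries yields an 83.4 kcal/mol barrier in electronic energy above the separated molecules at ωB97M-V/def2-TZVP//B3LYP-D3(BJ)/def2-SVP in the gas phase. The blind forecast of 62.0 kcal/mol for the barrier in electronic energy above the separated molecules at ωB97M-V/def2-TZVP//B3LYP-D3(BJ)/def2-SVP in the gas phase was 21.4 kcal/mol too low.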